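`[c:2]1(-[n:3]2[cH:7]cn[c:5]2[CH3:8])[c:4]([N+:1]([O-])=O)c(nc([n:6]1)N(C)Cc1ccccc1)CC`

The bond that turns in this molecule is N3-C2, the single bond joining an imidazole ring to a pyrimidine ring. Here is the whole compound: `[c:2]1(-[n:3]2[cH:7]cn[c:5]2[CH3:8])[c:4]([N+:1]([O-])=O)c(nc([n:6]1)N(C)Cc1ccccc1)CC`. No bond forms or breaks: this is the passage of two joined aromatic rings through a common plane. N3 is the imidazole atom on the axis and C2 is the pyrimidine atom on it. Around the pyrimidine, an ethyl group sits on the carbon bonded to C4, and the carbon bonded to N6 carries a nitrogen bearing a methyl group and a benzyl group. A neural network potential named OrbMol v2 provided structures and energies. Of the four atoms beside the axis, C7 bears a hydrogen, C5 bears a methyl group, N6 is bare and C4 bears a nitro group. Going through the plane brings C5 past N6 and C7 past C4. Three labels matter for what follows: H8 belongs to the methyl group on the imidazole, H7 sits on the imidazole ring carbon, and N1 is the nitrogen of the nitro group.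

The drawing leaves several things open. How far do the two rings turn from each other at rest? Does the link between them change as they pass through? How near does the methyl hydrogen come to N6, and how near does H7 come to the nitro group on the opposite edge? Does the nitro group stay still? How much does the passage cost, and do its two ends lie level?

Take the shape first. The twist of one ring against the other goes from about 40° in the first minimum to 1° in the transition state and to about 40° in the second minimum. At the transition state the torsion angle C5-N3-C2-C4 comes to -178°. N3-C2 stays at 1.40 Å throughout, and the angle N3-C2-N6 goes from 117° in the first minimum to 116° in the transition state and to 117° in the second minimum. Where C5 passes N6, H8···N6 closes to 2.59 Å in the transition state. On the edge where C7 faces C4, the closest contact at the saddle point is H7···N1 at 2.23 Å. C4-N1 turns as well on the way.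

Now the energies, with a word on their origin. The potential was trained to match ωB97M-V in def2-TZVPD. All the figures below belong to the same path. The zero is the starting minimum, with gas-phase electronic energy, save where noted. The passage carries a 3.9 kcal/mol barrier in electronic energy and a barrier of 5.1 kcal/mol in free energy at 298 K, Grimme's treatment of low modes. The barrier comes from a single starting conformer. End minus start comes to 0.3 kcal/mol in electronic energy, and the two count as level. In free energy at 298 K the end lies at 0.6 kcal/mol against the start. Only this passage was computed, not the one that brings C5 past C4.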